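Take a look at the reaction as drawn: `c1cc(nn(c1=O)[CH2:5]SCCN/C(=N/CC)NC#N)C.c1ccc2c(c1)C([N:7]([O:3])C2=O)=O>>C(N/C(=N/CC)NC#N)CS[CH:5]n1c(ccc(C)n1)=O.[OH:3][N:7]1C(=O)c2ccccc2C1=O`. Read left to right, the step is a hydrogen atom transfer to the phthalimide N-oxyl radical. What do you see in the substrate? Its carbon C5 is a methylene group bonded to sulfur and to a ring nitrogen, and it carries H5. The phthalimide oxyl holds O3 on its ring nitrogen N7. So C5-H5 breaks and H5-O3 forms.

Now suppose you had only this drawing to go on. The forecaster was given the structures, the bonds that change, the method and what was asked, and no number. How high should the barrier be? The forecaster reasoned that the new oxygen-hydrogen bond would be only moderately strong, with the oxyl radical fairly stabilised. The forecaster expected the sulfur lone pair to stabilise the radical forming at C5, with the ring nitrogen helping less. It also expected the sulfur to give electron density to an electron-poor transition state. The forecaster judged the step to be close to thermoneutral. The forecaster reasoned that the loss of zero-point energy in the stretching mode would reduce the free energy barrier, and that a tighter arrangement of the partners would add a little back.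

And the lengths at the transition state? A transfer close to thermoneutral should place the hydrogen near the midpoint between C5 and O3. The forecaster assumed oxygen-hydrogen bonds to be intrinsically shorter than carbon-hydrogen bonds, so it expected H5-O3 to come out shorter than C5-H5.

What does the calculation say? Gas-phase free energy (1 atm, 298 K, low modes after Grimme) is meant, counted from the complex of both partners. The source of structures and energies is the neural network potential OrbMol v2. The potential stands in for ωB97M-V/def2-TZVPD. A small network taught on like steps at the potential's target DFT level adjusted the electronic energies and left the geometries unchanged.

How high is the step, then? The calculation arrives at a barrier that comes to 16.9 kcal/mol. The blind guess of 12.0 kcal/mol for the barrier came out 4.9 kcal/mol too low. The barrier starts from a single conformer and arrangement of the partners, and a lower one is not ruled out.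

Turn now to the oxyl group, where N7-O3 links O3 to the ring. Set side by side, the three pictures show an N7-O3 length of 1.25 Å at the path's start, an N7-O3 distance of 1.32 Å at the saddle and an N7-O3 distance of 1.37 Å at the path's end.

What about the bond that breaks? The substrate shows C5-H5 of length 1.09 Å at the path's start, and the saddle point shows C5-H5 measuring 1.29 Å in the transition structure. The guess of 1.29 Å for C5-H5 turned out right to the printed digit.

Now for the bond that forms. The product shows an H5-O3 distance of 0.99 Å at the product end of the path, and the transition state shows H5-O3 of length 1.24 Å at the saddle point. The guess of 1.22 Å for H5-O3 was 0.02 Å too short. Not drawn is a hydrogen bond at the end, from the former H5 to a carbonyl oxygen (three bonds from C5). Thermal terms stem from the potential without the correction.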